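In `CC(C)(C)O[C@:7]1(C)[CH2:8][O:9][C:1]1=O>>CC(C)(C)O[C:7](C)=[C:1]=O.[CH2:8]=[O:9]` the bonds that have to break are C7-C8 and O9-C1, and no bond forms between atoms that were apart in the reactant. The reactant `CC(C)(C)O[C@:7]1(C)[CH2:8][O:9][C:1]1=O` contains a four-membered ring. Its members are C7, C8, O9 and C1. C1 is the carbonyl carbon of the lactone, O9 is the ring oxygen, and C8 is a methylene group. C7 carries a methyl group and a tert-butoxy group, and it is the only ring atom with two substituents other than hydrogen. Cutting the two ring bonds leaves C7 joined to C1 and C8 joined to O9. C7-C1 rises to a double bond in the ketene `CC(=C=O)OC(C)(C)C`, and C8-O9 rises to a double bond in the carbonyl compound `C=O`.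

The step drawn here, read from left to right, is a [2+2] cycloreversion of a beta-lactone to a ketene and a carbonyl compound.

The drawing leaves several questions open. How stretched are the two ring bonds at the saddle point? Has one of them come further than the other? Where does the saddle point lie between the two ends of the path? How does charge shift among the four ring atoms? How high is the climb, and where does the step end?

The optimised reactant end has C7-C8 at 1.55 Å at the reactant end of the path and O9-C1 at 1.36 Å. The saddle point, with a single imaginary frequency of 352i cm-1, shows 2.36 Å for C7-C8 and 2.00 Å for O9-C1 at the transition state. The charges are IAO charges and the bond orders are of Wiberg's kind, in the IAO basis, at B3LYP-D3(BJ)/def2-SVP. In these terms, C7-C8 has made 77% of its change in bond order at the transition state, and O9-C1 has made 74% of its change in bond order. C7-C8 and O9-C1 are about equally far along at the transition state. The two bonds that survive the step show a C7-C1 bond order of 1.34 at the transition state and a C8-O9 bond order of 1.54. This is a late transition state, and the path runs in one stage.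

How is the motion at the saddle point shared between the two ring bonds? Of the stretching of the two breaking bonds in the imaginary mode, O9-C1 makes up 79%.

The charges come next. The methylene carbon runs from a charge of -0.06 e on C8 at the reactant end of the path to a charge of 0.09 e on C8 at the transition state. The ring oxygen runs from a charge of -0.35 e on O9 at the reactant end of the path to a charge of -0.42 e on O9 at the transition state. The carbonyl carbon runs from a charge of 0.49 e on C1 at the reactant end of the path to a charge of 0.38 e on C1 at the transition state.

The energies remain. What follows is electronic energy at PBE0-D3(BJ)/def2-TZVP on geometries from B3LYP-D3(BJ)/def2-SVP in the gas phase, with each barrier counted from the reactant at its lowest located minimum, wherever nothing else is named. For this step the calculation gives a barrier that comes to 60.5 kcal/mol in electronic energy above the reactant at its lowest located minimum at PBE0-D3(BJ)/def2-TZVP//B3LYP-D3(BJ)/def2-SVP in the gas phase. The step ends with a reaction energy that comes to 46.3 kcal/mol in electronic energy between the separate, relaxed molecules of the two sides at PBE0-D3(BJ)/def2-TZVP//B3LYP-D3(BJ)/def2-SVP in the gas phase.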